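Two small molecules meet. In `C[C:6](=[O:9])O`, C6 carries a methyl group and a hydroxyl group and is double-bonded to O9. In `[CH2:8]=[CH:4]O`, C4 carries a hydroxyl group and is double-bonded to C8, a methylene end.

What has to change to reach `C[C:6]1(O)[CH2:8][CH:4](O)[O:9]1`? C6-C8 forms and O9-C4 forms, and these two new bonds close a four-membered ring of C6, O9, C4 and C8 in the product. C4-C8 drops to a single bond, and so does C6-O9. The hydroxyl groups stay on C6 and C4.

Which structures carry the energies? At the saddle point the reacting atoms form a ring of four atoms. That saddle point and the minima on both sides were optimised at B3LYP-D3(BJ)/def2-SVP in gas phase, and every other level here is a single point on those geometries.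

How high does this saddle point stand, and how far does the number differ from level to level? For all that comes next, the level is B3LYP-D3(BJ)/def2-SVP in the gas phase and the energies are given in electronic energy, unless something else is named; a barrier is counted from the separated molecules. The geometry's own level shows a 48.7 kcal/mol barrier in electronic energy above the separated molecules at B3LYP-D3(BJ)/def2-SVP in the gas phase.

What does the energy come to when the dispersion term is left out and the basis set stays? This single point shows a 53.6 kcal/mol barrier in electronic energy above the separated molecules at B3LYP/def2-SVP//B3LYP-D3(BJ)/def2-SVP in the gas phase. At B3LYP-D3(BJ)/def2-SVP, in electronic energy, the D3(BJ) dispersion term lowers the barrier, counted from the separated molecules, by 4.9 kcal/mol.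

What of a level with another functional and another basis set? The remaining single point on those geometries gives a 49.9 kcal/mol barrier in electronic energy above the separated molecules at ωB97M-V/def2-TZVP//B3LYP-D3(BJ)/def2-SVP in the gas phase. Set against B3LYP-D3(BJ)/def2-SVP, ωB97M-V/def2-TZVP//B3LYP-D3(BJ)/def2-SVP raises the barrier, counted from the separated molecules, by 1.3 kcal/mol, both in electronic energy in the gas phase.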